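Given the four-membered ring of `O=C1C=C[C@H]1c1ccco1`, which alkene does the ring opening reach over the lower barrier, the Z or the E?

Read the drawing before any number. The ring has four atoms, all of them carbon. With labels the molecule is `O=[C:9]1[CH:6]=[CH:7][C@H:4]1c1ccco1`. C9 bears the carbonyl oxygen, C6 and C7 are the two alkene carbons, and C4 carries a hydrogen and the furan ring. C4 is also joined to C9, and that is the bond to watch. The change as drawn is `O=[C:9]1[CH:6]=[CH:7][C@H:4]1c1ccco1>>O=[C:9]=[CH:6]/[CH:7]=[CH:4]\c1ccco1`.

One bond breaks, C9-C4. The ring is gone, and the four carbons now run in an open chain with the furan ring at one end and the carbonyl oxygen at the other. C9-C6 rises to a double bond, which gives a ketene unit. C7-C4 rises to a double bond as well, and C6-C7 drops to a single bond. The furan ring stays intact throughout.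

Both paths therefore share the same bond changes, and they go by different names. The Z-alkene path ends at `O=[C:9]=[CH:6]/[CH:7]=[CH:4]\c1ccco1`. The E-alkene path ends at `O=[C:9]=[CH:6]/[CH:7]=[CH:4]/c1ccco1`. The two names describe the arrangement at C7-C4 in the open chain.

That leaves a few plain questions for a chemist holding this ring. How far apart are C9 and C4 at each saddle point? How high is each barrier? Do the two products differ in energy? And what differs between the two saddle points themselves?

By bond order is meant the Wiberg bond order in the IAO basis, by charge the IAO charge, at B3LYP-D3(BJ)/def2-SVP.

Walking the Z-alkene path out from the ring, the calculation reaches a C9-C4 distance of 2.15 Å at the Z-alkene transition state. The same walk along the E-alkene path reaches a C9-C4 distance of 2.10 Å at the E-alkene transition state. Where do these points stand along their paths? In the calculation, the transition state is central in both paths.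

Now for the heights of the two saddle points. Unless something else is named, barriers are counted from the minimum at the reactant end of the path and given in electronic energy, in the gas phase, at ωB97M-V/def2-TZVP//B3LYP-D3(BJ)/def2-SVP. Setting the two paths side by side, from the Z-alkene path to the E-alkene path the barrier in electronic energy above the minimum at the reactant end of the path at ωB97M-V/def2-TZVP//B3LYP-D3(BJ)/def2-SVP in the gas phase goes down by 5.9 kcal/mol, from 28.7 kcal/mol to 22.8 kcal/mol. On these numbers, the E-alkene path is favoured over the Z-alkene path, of the paths computed.

Do the two ends of the paths tell the alkenes apart as well? The reaction energy in electronic energy between the minima at the two ends of the path at ωB97M-V/def2-TZVP//B3LYP-D3(BJ)/def2-SVP in the gas phase on the Z-alkene path, -6.3 kcal/mol, and that on the E-alkene path, -6.2 kcal/mol, are about the same.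

What separates the two saddle points? Start with the breaking bond, where C9-C4 at the E-alkene transition state, 2.10 Å, is shorter than that bond at the Z-alkene transition state, 2.15 Å. Then look at the two carbons that bond joins. At the carbonyl end, the charge on C9 at the Z-alkene transition state, 0.41 e, is more positive than that at the E-alkene transition state, 0.38 e. At the furan end, the charge on C4 at the Z-alkene transition state, -0.24 e, and that at the E-alkene transition state, -0.24 e, are about the same.

One further pair of numbers lets the reader judge how far the gap hangs on the method. The Z-alkene path has a barrier of 24.3 kcal/mol in electronic energy above the minimum at the reactant end of the path at B3LYP-D3(BJ)/def2-SVP in the gas phase on the Z-alkene path. The E-alkene path has a barrier of 17.8 kcal/mol in electronic energy above the minimum at the reactant end of the path at B3LYP-D3(BJ)/def2-SVP in the gas phase on the E-alkene path.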